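`C[Si](C)(C)O[C:8](=[CH2:3])[CH2:9][Se@:7](C)=[O:6]`

The ring of atoms in which the bonds change, five of them at the saddle point, runs C3, C8, C9, Se7, O6 and back to C3 in the reaction `C[Si](C)(C)O[C:8](=[CH2:3])[CH2:9][Se@:7](C)=[O:6]>>C[Si](C)(C)O[C:8]([CH2:3][O:6][Se:7]C)=[CH2:9]`.

As drawn, from left to right, this step is a [2,3]-sigmatropic rearrangement of an allylic sulfoxide or selenoxide (the Mislow-Evans type).

What is the starting molecule? In `[CH2:3]=[C:8]([CH2:9][Se@:7](C)=[O:6])O[Si](C)(C)C` the carbon C8 bears three groups: a double bond to the methylene end C3, an oxygen that carries a trimethylsilyl group, and the methylene carbon C9. C9 is joined to the selenium atom Se7. Se7 bears C9, a methyl group and a double bond to O6, and it is drawn with a defined configuration.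

What else stands on the five reacting atoms? The trimethylsilyloxy group stands on C8, between C3 and C9. C3 and C9 each carry two hydrogens. The methyl group stands on Se7, and O6 bears nothing beyond its selenium.

Which bonds change? One bond forms: C3-O6, which joins the methylene end to the oxygen on selenium. One bond breaks: C9-Se7. C3-C8 drops to a single bond, and C8-C9 rises to a double bond. Se7-O6 drops to a single bond.

What is new in the product? In `[CH2:9]=[C:8]([CH2:3][O:6][Se:7]C)O[Si](C)(C)C`, C3 is a methylene group bearing O6, and O6 links it to Se7, which carries its methyl group beside that oxygen. The double bond now ends at the methylene end C9, and C8 still bears the trimethylsilyloxy group.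

Counted from the reactant at its lowest located minimum; in this class one molecule passes through the saddle point; all at B3LYP-D3(BJ)/def2-SVP in the gas phase, the geometries and harmonic frequencies too. Zero-point energy is what a molecule's vibrations keep at absolute zero; a barrier takes in its change from starting point to saddle point. This reaction's barrier: 14.6 kcal/mol in electronic energy, 14.2 kcal/mol with zero-point energy; the correction is -0.4 kcal/mol. In the 114 reactions counted for this class the median correction is -0.7 kcal/mol, four in five from -1.0 kcal/mol to -0.5 kcal/mol. Taking 0.7 kcal/mol off the electronic barrier of each of these reactions gave the one with zero-point energy to within 0.3 kcal/mol in at least four cases in five: the margin to keep. 14.6 kcal/mol less 0.7 kcal/mol leaves 13.9 kcal/mol; computed: 14.2 kcal/mol; the gap, 0.3 kcal/mol, lies inside the margin. This step's electronic barrier is better taken from ωB97M-V/def2-TZVP, which on the same geometries gives 23.0 kcal/mol.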